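`C/[N:8]=[N+:3](\C)[N-:5]C(=O)C(F)(F)F.C[CH:7]=[CH2:2]`

Both reactions join the same alkene, `C[CH:7]=[CH2:2]`, to a chain of three nitrogens that carries a methyl group on N8 and another on N3. Both close a five-membered ring. The trifluoroacetyl member, as drawn, is `C/[N:8]=[N+:3](\C)[N-:5]C(=O)C(F)(F)F.C[CH:7]=[CH2:2]>>C[N:8]1[N:3](C)[N:5](C(=O)C(F)(F)F)[C@@H:7](C)[CH2:2]1`. The methoxycarbonyl member starts from `COC(=O)[N-:5]/[N+:3](C)=[N:8]/C`. In each, N8-C2 and N5-C7 form, and N8-N3 and C2-C7 drop to single bonds.

One thing differs: the group on N5. The trifluoroacetyl group stands there in one member and the methoxycarbonyl group in the other, each bonded through its carbonyl carbon. N5 is itself an atom that gains a bond in this step. Two questions open from there. How high is each barrier? And what happens at the transition state to N5-C7, the bond on that atom, and to N8-C2, whose nitrogen stands two bonds from N5?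

What does the exchange do to the barrier? What follows is electronic energy at ωB97M-V/def2-TZVP on geometries from B3LYP-D3(BJ)/def2-SVP in the gas phase wherever nothing else is named, with each barrier counted from the separated molecules. In the calculation, from the trifluoroacetyl member to the methoxycarbonyl member the barrier in electronic energy above the separated molecules at ωB97M-V/def2-TZVP//B3LYP-D3(BJ)/def2-SVP in the gas phase goes down by 1.4 kcal/mol, from 12.6 kcal/mol to 11.2 kcal/mol.

Now N5-C7, the bond on the atom that carries the group. In the optimised structures, N5-C7 at the transition state of the trifluoroacetyl member, 2.22 Å, is longer than that bond at the transition state of the methoxycarbonyl member, 2.16 Å.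

What about the other forming bond? Here N8-C2 at the transition state of the methoxycarbonyl member, 2.12 Å, is longer than that bond at the transition state of the trifluoroacetyl member, 2.03 Å.

And the two bonds inside each member? N8-C2 at the transition state of the trifluoroacetyl member, 2.03 Å, is shorter than N5-C7, 2.22 Å, and N5-C7 at the transition state of the methoxycarbonyl member, 2.16 Å, is longer than N8-C2, 2.12 Å.

How far have the forming bonds come as a pair? Bond orders are Wiberg bond orders in the IAO basis, at B3LYP-D3(BJ)/def2-SVP. On this measure, the mean share of their change in bond order that the two forming bonds have made at the transition state of the trifluoroacetyl member, 39%, and that at the transition state of the methoxycarbonyl member, 37%, are about the same, and the transition state is early in both members.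

How evenly do the two forming bonds change? The synchronicity at the transition state of the trifluoroacetyl member, 0.84, is smaller than that at the transition state of the methoxycarbonyl member, 0.93.

Where does each reaction end? The rings are `C[C@H]1CN(C)N(C)N1C(=O)C(F)(F)F` and `COC(=O)N1[C@@H](C)CN(C)N1C`. As computed, the reaction energy in electronic energy between the separate, relaxed molecules of the two sides at ωB97M-V/def2-TZVP//B3LYP-D3(BJ)/def2-SVP in the gas phase for the trifluoroacetyl member, -50.6 kcal/mol, is lower than that for the methoxycarbonyl member, -42.2 kcal/mol.

One pair of barriers remains, from the calculation that optimised the structures: the barrier in electronic energy above the separated molecules at B3LYP-D3(BJ)/def2-SVP in the gas phase for the trifluoroacetyl member, 4.5 kcal/mol, and that for the methoxycarbonyl member, 4.2 kcal/mol, are about the same.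

Which distance at the transition state goes with the barrier in this pair?

In this pair the lower barrier in electronic energy above the separated molecules at ωB97M-V/def2-TZVP//B3LYP-D3(BJ)/def2-SVP in the gas phase goes with the shorter N5-C7 distance at the transition state.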